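Which bonds change in this step, and how far can I rely on its barrier?

Start with the groups as drawn, where a secondary amine sits next to an aldehyde on a short open chain: `C[NH:9][CH:5](C)[CH:7]=O>>C/[N:9]=[CH:5]/C.O=[CH2:7]`. Steps of two public data sets, computed anew, with the same pattern of forming, breaking and order-changing bonds between the same elements make up its class.

Let us go through the reactant patiently, one reacting atom at a time. N9 is the amine nitrogen. It bears a methyl group and the hydrogen H9, and its third bond runs to C5. C5 is the carbon in the middle: it carries a methyl group and one hydrogen of its own, and it is bonded to both N9 and the aldehyde carbon C7. C7 bears the doubly bonded oxygen and one hydrogen. The reactant has no ring and no formal charge, and no other group stands on these atoms.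

Now trace the hydrogen H9, which starts on the nitrogen and ends on the aldehyde carbon. N9-H9 breaks, and C7-H9 forms as the new bond to that carbon. In the same step C5-C7 breaks, which cuts the chain and gives two molecules. C5-N9 rises to a double bond. At the transition state the reacting atoms form a ring of four atoms: N9, H9, C7 and C5.

One product is an imine, with its new double bond between C5 and N9; C5 keeps its methyl group and hydrogen, and N9 keeps its methyl group. The other product is formaldehyde, where C7 now bears two hydrogens, the former H9 among them, beside its oxygen.

Counted from the minimum at the reactant end of the path: electronic energies, gas phase, geometries from B3LYP-D3(BJ)/def2-SVP throughout. 83.5 kcal/mol at M06-2X/def2-TZVP, 82.6 kcal/mol at ωB97M-V/def2-TZVP: this step's barrier moves by -0.9 kcal/mol between the two. For that change the class's median is -0.5 kcal/mol over 175 steps computed alike; eight of ten lie between -2.0 kcal/mol and +0.7 kcal/mol; this step lies inside that span. The class's median move, -0.5 kcal/mol, is small: what counts on a next step of this class computed alike is the allowance: the barrier at M06-2X/def2-TZVP with the median added came within 1.5 kcal/mol of the barrier at ωB97M-V/def2-TZVP in eight of ten or more of these steps. For this step too the sum came within the allowance: 83.0 kcal/mol, 0.4 kcal/mol from its barrier at ωB97M-V/def2-TZVP; taken as it is, the barrier at M06-2X/def2-TZVP misses that at ωB97M-V/def2-TZVP by 0.9 kcal/mol; this step is itself among the 175 steps counted.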